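Note to self, start at the reacting atoms in `COC[C:5]1=[CH:9][CH2:8][S:4](=O)(=O)[CH2:10][CH:3]=[CH:1]1>>COC/[C:5]([CH:9]=[CH2:8])=[CH:1]/[CH:3]=[CH2:10].O=[S:4]=O`. S4 carries two oxo oxygens and stands between two methylene carbons, C8 and C10, in a seven-membered ring. C8 is bonded to C9 and C10 to C3, and each of those neighbours is an alkene carbon with one hydrogen. The ring's double bonds are C5-C9 and C1-C3, joined through C1-C5. C5 bears the methoxymethyl group, a methylene linked through oxygen to a methyl.

The step drawn here, read from left to right, is a cheletropic loss of sulfur dioxide from a 2,7-dihydrothiepine 1,1-dioxide to a hexa-1,3,5-triene whose middle double bond is cis along the chain.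

Two bonds break: C8-S4 and C10-S4. The ring opens there, and S4 departs with both of its oxygens as sulfur dioxide. C8-C9, C5-C1 and C3-C10 each rise to a double bond; C9-C5 and C1-C3 each drop to a single bond. C8 and C10 are now the two terminal methylene carbons of the open chain, and neither bears sulfur. C5, the carbon with the methoxymethyl group, is now double-bonded to C1 and carries C9 as a vinyl arm.

Both barriers are electronic energies in the gas phase, counted from the reactant at its lowest located minimum, on geometries from B3LYP-D3(BJ)/def2-SVP. Between B3LYP-D3(BJ)/def2-SVP and ωB97M-V/def2-TZVP this step's barrier moves by +17.0 kcal/mol: from 21.2 kcal/mol to 38.2 kcal/mol. That move has a median of +16.9 kcal/mol in its class (137 steps computed alike) and runs from +16.2 kcal/mol to +17.3 kcal/mol in eight of ten: this step lies inside that span. For a next step computed alike, put the ωB97M-V/def2-TZVP barrier at the B3LYP-D3(BJ)/def2-SVP barrier plus the class's median, allowance 0.7 kcal/mol: no fewer than eight of ten counted steps lay within the allowance. The bare distance between this step's two barriers is 17.0 kcal/mol; the class's median added gives a sum of 38.1 kcal/mol, 0.1 kcal/mol away: within the allowance. This step is one of the 137 steps counted.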